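`c1coc([C:2](=[O:1])[SiH3:6])n1>>c1coc([C:2][O:1][SiH3:6])n1`

`Fc1ccc([C:2](=[O:1])[SiH3:6])cc1>>Fc1ccc([C:2][O:1][SiH3:6])cc1`

The two reactions shown share their class: either one, taken from left to right as drawn, is a 1,2-shift of silicon from carbon to oxygen in an acylsilane.

The oxazol-2-yl member and the 4-fluorophenyl member are built around one shared unit: a carbonyl carbon, C2, doubly bonded to the oxygen O1 and also bonded to the silicon Si6, which carries three hydrogens. That unit, with a ring group on C2, is the left-hand side of each reaction. On the right-hand side of each, the silicon is bonded to the oxygen, and the oxygen to C2. C2 is drawn with two bonds, one to O1 and one to the ring group. The right-hand side has a new bond, Si6-O1, and the bond Si6-C2 is gone. C2-O1 drops to a single bond.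

One group differs between the members: the ring group on C2. In the oxazol-2-yl member it is a five-membered ring holding one oxygen and one nitrogen, joined to C2 through the ring carbon that lies between those two atoms. In the 4-fluorophenyl member it is a six-membered carbon ring, with fluorine on the ring carbon opposite the one joined to C2. On both sides of each reaction, this group stands directly on C2, an atom whose bonds change.

Which member has the lower, that is the more negative, reaction energy is said only for differences above 1.0 kcal/mol; the reaction energies compared come from the single level B3LYP-D3(BJ)/def2-SVP, for the gas phase; both reaction energies are defined alike: the difference between the reactant and the product, each at its lowest located minimum, with the left-hand side subtracted; the same structures, optimised at B3LYP-D3(BJ)/def2-SVP, are used for both kinds of energy, and the harmonic frequencies come from that level; the zero-point-corrected energy of a molecule is its electronic energy together with what its harmonic vibrations hold at absolute zero.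

In electronic energy the oxazol-2-yl member shows a reaction energy of 34.6 kcal/mol, the 4-fluorophenyl member one of 32.2 kcal/mol: a difference of 2.4 kcal/mol, and the 4-fluorophenyl member lies lower.

The reaction energies in the zero-point-corrected energy are 34.2 kcal/mol (the oxazol-2-yl member) and 32.1 kcal/mol (the 4-fluorophenyl member); the 4-fluorophenyl member's reaction energy is the lower of the two, by 2.1 kcal/mol.

The difference, the 4-fluorophenyl member's reaction energy less the oxazol-2-yl member's, is what a formal exchange would cost or give: the 4-fluorophenyl member's reaction forwards together with the oxazol-2-yl member's backwards.

On going from electronic energy to the zero-point-corrected energy the reaction energy of the oxazol-2-yl member shifts by -0.4 kcal/mol, the one of the 4-fluorophenyl member by -0.1 kcal/mol; that takes the difference from -2.4 kcal/mol to -2.1 kcal/mol: a change of 0.3 kcal/mol.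

In this class, where 98 pairs of 80 reactions are counted, this change of the kind of energy shifts a reaction energy by 0.7 kcal/mol and the difference within a pair by 0.1 kcal/mol, median sizes; in eight pairs out of ten the difference changes by at most 0.2 kcal/mol; a lower member is named in electronic energy in 47 pairs; in the zero-point-corrected energy that member stays lower in 44, gives way in none, and the call is too close in 3; this pair was itself counted.

Looking ahead to the next pair of this class, carry the difference in electronic energy over unchanged; eight times out of ten the difference in the zero-point-corrected energy lies within 0.2 kcal/mol of that; in 44 of the 47 ranked pairs the lower member stays the same; for a single reaction energy the median shift is 0.7 kcal/mol, two times the difference's 0.1 kcal/mol or more; what is measured is the change of the kind of energy, not the error of the harmonic treatment.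

This pair's own difference changes by 0.3 kcal/mol between the two settings, outside the rule's 0.2 kcal/mol; the 4-fluorophenyl member stays the lower member, in electronic energy and in the zero-point-corrected energy.

How often such an estimate holds was counted on some computed cases of the class; for further cases it may hold less often.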